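In `[O:1]=[C:7]([O:8][C@@H:3]1[C@H](C(=C)[C@@H](n2c3ncnc(N)c3nc2)[CH2:9]1)CO)C>>OC[C@@H]1[CH:3]=[CH:9][C@@H](C1=C)n1cnc2c(ncnc12)N.C[C:7](=[O:8])[OH:1]`, the acetate oxygen O8 sits on C3 and H9 sits on the neighbouring ring carbon C9. The reactant has a five-membered carbocycle with an exocyclic methylene group. A hydroxymethyl group stands on the ring carbon next to C3, and a purine, bound through a ring nitrogen, stands on the ring carbon next to C9. The carbonyl oxygen O1 is bound to C7, which also bears O8 and a methyl group. The reaction is a loss of acetic acid from an acetate. As drawn, O1-H9 forms, while C3-O8 and C9-H9 break. C7-O1 becomes a single bond, and both O8-C7 and C3-C9 rise to double bonds.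

The forecaster expected O1 to reach over and take H9 from C9 in one step with the loss of C3-O8. It reasoned that C3-O8 should stretch well ahead of the hydrogen transfer and leave C3 with partial cationic character. H9 was thought to lie somewhat closer to O1 than to C9. The forecaster judged that a secondary centre with no conjugated neighbour should give limited stabilisation to that charge. It argued that the purine-bearing carbon next to C9 should disfavour that charge too. It inferred the height of the barrier from these points.

In the reactant the calculation finds C3-O8 measuring 1.45 Å at the reactant end and C9-H9 at 1.09 Å in the path's first minimum. The acid among the products has O1-H9 at 0.98 Å in the path's last minimum. The saddle point shows lengths of 1.31 Å for O1-H9 and 2.01 Å for C3-O8 and 1.31 Å for C9-H9. The guess of 1.27 Å for O1-H9 came out 0.04 Å too short. The forecast of 2.15 Å for C3-O8 ended up 0.14 Å too long.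

How far has each bond changed in that structure? The Wiberg bond orders are those of GFN2-xTB. The three bonds that form or break appear as O1-H9 with a bond order of 0.35 in the transition structure, C3-O8 with a bond order of 0.32 and C9-H9 with a bond order of 0.46. Within the acetate unit the same structure has C7-O1 with a bond order of 1.40 and O8-C7 with a bond order of 1.50. The ring contributes C3-C9 with a bond order of 1.36.

How high is the barrier, and where does the step finish? OrbMol v2 (a neural network potential) gave both geometries and energies. The potential approximates ωB97M-V/def2-TZVPD. Electronic energies were corrected by a small network taught on related steps at the potential's target DFT level. Gas-phase electronic energy is meant, counted from the minimum on the reactant side. The step costs a 49.4 kcal/mol barrier. The blind guess of 47.0 kcal/mol for the barrier proved 2.4 kcal/mol too low. For the balance of the step the computation shows an energy of reaction of 12.3 kcal/mol between the two end minima, where the products remain together as one complex. The barrier belongs to a single starting conformer. Zero-point energy is missing from the electronic energies, while a hydrogen moves in this step.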